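Structures first: `O=C1CC[N+:8](=[CH2:6])[N-:7]1.C1CC1[C:1]#[CH:5]>>O=C1CC[N:8]2[CH2:6][CH:5]=[C:1](C3CC3)[N:7]12`. N8 carries the positive charge and holds the methylene end C6, while N7 carries the negative charge and sits right next to the ring carbonyl. On the other partner, C1 bears the cyclopropyl group and C5 is the terminal carbon with its hydrogen. C6-C5 and N7-C1 are the new bonds. C6-N8 drops to a single bond, and C5-C1 is drawn triple on the left and double on the right.

The step drawn here, read from left to right, is a 1,3-dipolar cycloaddition of an azomethine imine to an alkyne.

The forecaster reasoned that conjugation with the lactam carbonyl would spread the charge on N7 and make the dipole costly to disrupt. It argued that a triple bond would be less polarizable than an activated alkene. Both effects were expected to make the barrier higher. For the overall energy, the forecaster reasoned that two new sigma bonds in place of pi bonds should pay strongly. It thought the alkyne pi bond weaker than that of an alkene, so more energy should come out. It argued that losing the charge separation of the dipole would add further driving force.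

Convention for these notes: unless the sentence names something else, read every energy as electronic energy at ωB97M-V/def2-TZVP on geometries from B3LYP-D3(BJ)/def2-SVP in the gas phase and every barrier as measured from the separated molecules. The saddle point comes out with a barrier of 8.3 kcal/mol at ωB97M-V/def2-TZVP//B3LYP-D3(BJ)/def2-SVP in the gas phase, in electronic energy, above the separated molecules. The blind forecast of 19.0 kcal/mol for the barrier in electronic energy above the separated molecules at ωB97M-V/def2-TZVP//B3LYP-D3(BJ)/def2-SVP in the gas phase proved 10.7 kcal/mol too high.

Now the kinds of energy, one at a time. Zero-point energy is the vibrational energy that a molecule keeps even at absolute zero. With that term included, the step has a barrier of 9.5 kcal/mol at ωB97M-V/def2-TZVP//B3LYP-D3(BJ)/def2-SVP in the gas phase, in electronic energy with zero-point energy, above the separated molecules. Enthalpy gives a barrier of 9.0 kcal/mol at ωB97M-V/def2-TZVP//B3LYP-D3(BJ)/def2-SVP in the gas phase, in enthalpy, above the separated molecules. The harmonic free energy gives a barrier of 22.4 kcal/mol at ωB97M-V/def2-TZVP//B3LYP-D3(BJ)/def2-SVP in the gas phase, in free energy (harmonic, 1 atm), above the separated molecules. Treating the low modes after Grimme gives a barrier of 22.7 kcal/mol at ωB97M-V/def2-TZVP//B3LYP-D3(BJ)/def2-SVP in the gas phase, in free energy (low modes after Grimme, 1 atm), above the separated molecules. Changing the standard state on the harmonic value gives a barrier of 20.5 kcal/mol at ωB97M-V/def2-TZVP//B3LYP-D3(BJ)/def2-SVP in the gas phase, in free energy (harmonic, 1 M), above the separated molecules. The same change on the Grimme value gives a barrier of 20.8 kcal/mol at ωB97M-V/def2-TZVP//B3LYP-D3(BJ)/def2-SVP in the gas phase, in free energy (low modes after Grimme, 1 M), above the separated molecules.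

All of that counts from the separated molecules. Now the other place to start. The same saddle point has a barrier of 16.1 kcal/mol at ωB97M-V/def2-TZVP//B3LYP-D3(BJ)/def2-SVP in the gas phase, in electronic energy, above the complex of the two partners. With the low modes after Grimme, this zero carries a barrier of 17.8 kcal/mol at ωB97M-V/def2-TZVP//B3LYP-D3(BJ)/def2-SVP in the gas phase, in free energy (low modes after Grimme, 1 atm), above the complex of the two partners.

Last, where the step leads. The path has a -51.4 kcal/mol reaction energy at ωB97M-V/def2-TZVP//B3LYP-D3(BJ)/def2-SVP in the gas phase, in electronic energy, between the minima at the two ends of the path. The step has a -58.9 kcal/mol reaction energy at ωB97M-V/def2-TZVP//B3LYP-D3(BJ)/def2-SVP in the gas phase, in electronic energy, between the separate, relaxed molecules of the two sides. The blind forecast of -52.0 kcal/mol for the reaction energy in electronic energy between the separate, relaxed molecules of the two sides at ωB97M-V/def2-TZVP//B3LYP-D3(BJ)/def2-SVP in the gas phase proved 6.9 kcal/mol too high.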